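`CCC[C:3]1=[CH:2][CH2:4][CH2:6]1`

Note to self, read it off the drawing. A propyl chain sits on C3, C2 carries one hydrogen, and C4 and C6 are methylene groups with two hydrogens each: `CCC[C:3]1=[CH:2][CH2:4][CH2:6]1>>CCC[C:3]([CH:2]=[CH2:4])=[CH2:6]`. As drawn, from left to right, this step is an electrocyclic ring opening of a cyclobutene.

The reactant, `CCC[C:3]1=[CH:2][CH2:4][CH2:6]1`, holds a ring of four carbons. Going round it, C3 is double-bonded to C2, C2 is joined to C4, C4 to C6, and C6 back to C3. The propyl chain is the ring's one substituent. C3 has no hydrogen and three carbon neighbours: C2, C6 and the chain. C2 is the other end of the ring double bond and has C3, C4 and one hydrogen around it. C4 and C6 are the two saturated ring carbons, neighbours of each other, and neither bears a substituent. The two ends of the double bond differ, then, and the two methylene groups differ too: C6 is attached to the carbon with the chain, C4 to the carbon with the hydrogen.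

Now the bonds. C4-C6 breaks; it is the ring bond with neither C2 nor C3 as an end, and it is the one bond lost in this step. The other three changes lie between atoms already joined. C2-C3 drops to a single bond. C4-C2 rises to a double bond. C3-C6 rises to a double bond. The bond from C3 to the propyl chain and the hydrogens on C2, C4 and C6 stay in place, and the three chain carbons appear in none of these changes. New in `[CH2:4]=[CH:2][C:3](=[CH2:6])CCC` is an open chain with two terminal methylene groups, C4 on C2 and C6 on C3, and C3 now bears the propyl chain as a branch of the diene.

Both barriers count from the reactant at its lowest located minimum, at B3LYP-D3(BJ)/def2-SVP, with geometries and harmonic frequencies of that level, as an ideal gas at 298.15 K and 1 atm; in this class one molecule passes through the saddle point. Added here are the changes in zero-point energy and thermal enthalpy and the entropy term, which is minus the temperature times the change in entropy. This reaction's barrier: 36.7 kcal/mol in electronic energy, 34.2 kcal/mol in free energy; the correction is -2.5 kcal/mol. One molecule keeps its translation and nearly all its rotation: the entropy term alone comes to -0.7 kcal/mol. In the 208 reactions counted for this class the median correction is -1.8 kcal/mol, four in five from -2.5 kcal/mol to -1.3 kcal/mol; here it lies at the lower end of that range. Among these reactions a correction of -1.8 kcal/mol brought the electronic barrier to the one in free energy, within a margin of 0.7 kcal/mol, in at least four cases in five. What the median correction gives here, 34.9 kcal/mol, misses the computed 34.2 kcal/mol by 0.7 kcal/mol: inside the margin.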